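Start with what is drawn: `CCC(=O)[C:1]#[N+:7][S-:9].c1coc([CH:4]=[O:5])n1>>CCC(=O)[C:1]1=[N:7][S:9][O:5][C@H:4]1c1ncco1`. C1 carries a propanoyl group and is triple-bonded to N7, which bears the positive formal charge. S9, bonded to N7, bears the negative one. C4 is an aldehyde carbon, double-bonded to O5. The aldehyde partner also holds a five-membered ring with one oxygen and one nitrogen, attached through the carbon between those two atoms. That ring is bonded directly to C4. Two bonds form, C1-C4 and S9-O5, and C1, N7, S9, O5 and C4 end up in a ring. C4-O5 drops to a single bond, and C1-N7 drops to a double bond.

The step drawn here, read from left to right, is a 1,3-dipolar cycloaddition of a nitrile sulfide to a carbonyl group. This way round is one of two ways in which these two partners could add; calculation alone does not settle which way such partners take in an experiment.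

What has to be known here? How high is the saddle point between these two ends? And when somebody quotes the barrier of this step, which number is meant, and how far does the choice of energy move it? A starting convention comes first: energies are given in electronic energy at ωB97M-V/def2-TZVP//B3LYP-D3(BJ)/def2-SVP in the gas phase and a barrier is counted from the separated molecules, unless something else is named.

The climb to the saddle point comes out as a 15.1 kcal/mol barrier at ωB97M-V/def2-TZVP//B3LYP-D3(BJ)/def2-SVP in the gas phase, in electronic energy, above the separated molecules. A sceptic asks next what the bare electronic energy leaves out. Zero-point energy is the vibrational energy that a molecule retains even in its lowest quantum state. With that term the step has a 16.0 kcal/mol barrier at ωB97M-V/def2-TZVP//B3LYP-D3(BJ)/def2-SVP in the gas phase, in electronic energy with zero-point energy, above the separated molecules. How large is the correction at the geometry level? There, at B3LYP-D3(BJ)/def2-SVP in the gas phase, electronic energy with zero-point energy in place of electronic energy moves the barrier, counted from the separated molecules, by 0.9 kcal/mol: the two values count as about the same.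

Does enthalpy change the answer? The step has a 15.5 kcal/mol barrier at ωB97M-V/def2-TZVP//B3LYP-D3(BJ)/def2-SVP in the gas phase, in enthalpy, above the separated molecules. The same comparison at the geometry level is this: at B3LYP-D3(BJ)/def2-SVP in the gas phase, enthalpy in place of electronic energy moves the barrier, counted from the separated molecules, by 0.4 kcal/mol: the two values count as about the same.

Free energy is the next test, and it demands two further choices: how the low modes are treated and which standard state applies. The harmonic treatment brings a 28.8 kcal/mol barrier at ωB97M-V/def2-TZVP//B3LYP-D3(BJ)/def2-SVP in the gas phase, in free energy (harmonic, 1 atm), above the separated molecules. For the shift itself, at B3LYP-D3(BJ)/def2-SVP in the gas phase, free energy (harmonic, 1 atm) in place of electronic energy raises the barrier, counted from the separated molecules, by 13.7 kcal/mol.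

What happens when the low modes are handled differently? The step then has a 29.9 kcal/mol barrier at ωB97M-V/def2-TZVP//B3LYP-D3(BJ)/def2-SVP in the gas phase, in free energy (low modes after Grimme, 1 atm), above the separated molecules. At B3LYP-D3(BJ)/def2-SVP in the gas phase, free energy (low modes after Grimme, 1 atm) in place of electronic energy raises the barrier, counted from the separated molecules, by 14.8 kcal/mol.

One choice remains, the standard state. The harmonic treatment now brings a 26.9 kcal/mol barrier at ωB97M-V/def2-TZVP//B3LYP-D3(BJ)/def2-SVP in the gas phase, in free energy (harmonic, 1 M), above the separated molecules. The low-mode treatment brings a 28.0 kcal/mol barrier at ωB97M-V/def2-TZVP//B3LYP-D3(BJ)/def2-SVP in the gas phase, in free energy (low modes after Grimme, 1 M), above the separated molecules.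

Where does the step lead? The path has a -13.9 kcal/mol reaction energy at B3LYP-D3(BJ)/def2-SVP in the gas phase, in electronic energy, between the minima at the two ends of the path. The step has a -29.7 kcal/mol reaction energy at ωB97M-V/def2-TZVP//B3LYP-D3(BJ)/def2-SVP in the gas phase, in electronic energy, between the minima at the two ends of the path.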